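`CC1(C)CC(=O)[N-:9]/[N+:1]1=[CH:8]/C.[CH2:7]=[O:3]`

Two new bonds have to be made here, C8-C7 and N9-O3, in the step you see drawn: `CC1(C)CC(=O)[N-:9]/[N+:1]1=[CH:8]/C.[CH2:7]=[O:3]>>CC1(C)CC(=O)[N:9]2[N:1]1[C@@H:8](C)[CH2:7][O:3]2`. Nothing breaks outright as drawn, but C8-N1 drops to a single bond and C7-O3 drops to a single bond. In the first molecule, N1 carries the positive formal charge and N9 the negative one, while C7 and O3 are the two atoms of the carbonyl group. The product carries a new five-membered ring beside the five-membered ring it started with, and the two rings share a nitrogen-nitrogen bond.

The step drawn here, read from left to right, is a 1,3-dipolar cycloaddition of an azomethine imine to a carbonyl group. This way round is one of two ways in which these two partners could add; calculation alone does not settle which way such partners take in an experiment.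

So how high is the barrier of this step? And which barrier do you mean, when one saddle point can be quoted as several different numbers, all of them correct? Take them one kind of energy at a time. For a start, what follows is electronic energy at ωB97M-V/def2-TZVP on geometries from B3LYP-D3(BJ)/def2-SVP in the gas phase, with each barrier counted from the separated molecules, wherever nothing else is named. On that footing, the step has to clear a 15.8 kcal/mol barrier above the separated molecules, in electronic energy at ωB97M-V/def2-TZVP//B3LYP-D3(BJ)/def2-SVP in the gas phase.

What does zero-point energy do to that figure? The saddle point now stands at an 18.9 kcal/mol barrier above the separated molecules, in electronic energy with zero-point energy at ωB97M-V/def2-TZVP//B3LYP-D3(BJ)/def2-SVP in the gas phase.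

And enthalpy? The enthalpy of activation is the difference in enthalpy between the saddle point and the reactants, the heat you must supply at constant pressure to reach that point. The same saddle point carries a 17.4 kcal/mol barrier above the separated molecules, in enthalpy at ωB97M-V/def2-TZVP//B3LYP-D3(BJ)/def2-SVP in the gas phase.

Now free energy, where you meet a 31.4 kcal/mol barrier above the separated molecules, in free energy (harmonic, 1 atm) at ωB97M-V/def2-TZVP//B3LYP-D3(BJ)/def2-SVP in the gas phase. What about the low modes? Change their treatment and you read a 31.2 kcal/mol barrier above the separated molecules, in free energy (low modes after Grimme, 1 atm) at ωB97M-V/def2-TZVP//B3LYP-D3(BJ)/def2-SVP in the gas phase.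

Last comes the standard state. Switch it and you have a 29.5 kcal/mol barrier above the separated molecules, in free energy (harmonic, 1 M) at ωB97M-V/def2-TZVP//B3LYP-D3(BJ)/def2-SVP in the gas phase. With both changes in place, the figure is a 29.3 kcal/mol barrier above the separated molecules, in free energy (low modes after Grimme, 1 M) at ωB97M-V/def2-TZVP//B3LYP-D3(BJ)/def2-SVP in the gas phase.

Where does the path end? The step has a 13.5 kcal/mol reaction energy between the minima at the two ends of the path, in electronic energy at ωB97M-V/def2-TZVP//B3LYP-D3(BJ)/def2-SVP in the gas phase. The same path has a 19.5 kcal/mol reaction energy between the minima at the two ends of the path, in electronic energy at B3LYP-D3(BJ)/def2-SVP in the gas phase.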